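In `[CH2:5]=[CH:2][C:3](=[CH2:7])C` a methyl group sits on C3, next to the methylene end C7, and C2 links C3 to the other methylene end, C5. In `[CH:6]#[C:9]C(=O)N(C)C` the dimethylamide group sits on the alkyne carbon C9, and the neighbouring alkyne carbon C6 carries a hydrogen. The drawn reaction joins these two molecules: `C[C:3]([CH:2]=[CH2:5])=[CH2:7].CN(C)C(=O)[C:9]#[CH:6]>>CN(C)C(=O)[C:9]1=[CH:6][CH2:7][C:3](C)=[CH:2][CH2:5]1`. Two bonds form, C5-C9 and C7-C6. C2-C3 rises to a double bond, C5-C2 and C3-C7 drop to single bonds, and C9-C6 drops to a double bond. The product `CC1=CCC(C(=O)N(C)C)=CC1` has a ring of six carbons. The step drawn here, read from left to right, is a Diels-Alder reaction with an alkyne as the dienophile. Turning an acyl group about its bond to the alkyne carbon can give more than one saddle point, and only one of them is given here, so its barrier is not shown to be the lowest; a check of eight reactions of amide, aldehyde, trifluoromethyl ketone and diester alkynes (b3lyp-d3bj with def2-svp, up to five starts each) found two to four, the two lowest about the same in height on six, close on two.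

The forecaster judged that one methyl group on an inner carbon would activate the diene only mildly. It reasoned that an amide should activate the alkyne more weakly than an ester or a ketone, because the nitrogen lone pair would donate into the carbonyl. It also reasoned that alkynes should be somewhat more sluggish than comparable alkenes. The forecaster assumed that reaching the s-cis form would cost the diene a little. For the overall change, a strongly exothermic reaction would be expected, since two new sigma bonds would replace pi bonds. The forecaster reasoned that using up the triple bond should release more energy than using up an alkene, and that the conjugated amide would add stabilization.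

Unless something else is named, an energy here is an electronic energy at ωB97M-V/def2-TZVP on geometries from B3LYP-D3(BJ)/def2-SVP in the gas phase and a barrier is counted from the separated molecules. The calculation finds a barrier of 19.5 kcal/mol at ωB97M-V/def2-TZVP//B3LYP-D3(BJ)/def2-SVP in the gas phase, in electronic energy, above the separated molecules. The blind forecast of 23.0 kcal/mol for the barrier in electronic energy above the separated molecules at ωB97M-V/def2-TZVP//B3LYP-D3(BJ)/def2-SVP in the gas phase proved 3.5 kcal/mol too high.

Zero-point energy is the energy of vibration that a molecule retains in its lowest vibrational state. Including that term yields a barrier of 20.2 kcal/mol at ωB97M-V/def2-TZVP//B3LYP-D3(BJ)/def2-SVP in the gas phase, in electronic energy with zero-point energy, above the separated molecules. Enthalpy is the next kind of energy, with a barrier of 19.9 kcal/mol at ωB97M-V/def2-TZVP//B3LYP-D3(BJ)/def2-SVP in the gas phase, in enthalpy, above the separated molecules. The step to free energy brings a barrier of 32.1 kcal/mol at ωB97M-V/def2-TZVP//B3LYP-D3(BJ)/def2-SVP in the gas phase, in free energy (harmonic, 1 atm), above the separated molecules. Treating the low modes after Grimme leads to a barrier of 33.3 kcal/mol at ωB97M-V/def2-TZVP//B3LYP-D3(BJ)/def2-SVP in the gas phase, in free energy (low modes after Grimme, 1 atm), above the separated molecules. The change of standard state comes next, and the harmonic treatment there gives a barrier of 30.2 kcal/mol at ωB97M-V/def2-TZVP//B3LYP-D3(BJ)/def2-SVP in the gas phase, in free energy (harmonic, 1 M), above the separated molecules. With the low modes treated after Grimme, that standard state gives a barrier of 31.5 kcal/mol at ωB97M-V/def2-TZVP//B3LYP-D3(BJ)/def2-SVP in the gas phase, in free energy (low modes after Grimme, 1 M), above the separated molecules.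

Each of these values counts from the separated molecules. The two partners also form a complex at the reactant end of the path, and that minimum offers a second starting point. Counted from the complex of the two partners the barrier in electronic energy at B3LYP-D3(BJ)/def2-SVP in the gas phase is 2.4 kcal/mol higher than counted from the separated molecules. One caution: in a basis of this size each partner borrows the other's basis functions once the two are close, which lowers the complex and the transition state by a few kcal/mol against the separated molecules (basis-set superposition). The complex can also serve directly as the zero of the count. Taken as the zero, it gives a barrier of 21.2 kcal/mol at ωB97M-V/def2-TZVP//B3LYP-D3(BJ)/def2-SVP in the gas phase, in electronic energy, above the complex of the two partners. In free energy, the same starting point gives a barrier of 23.0 kcal/mol at ωB97M-V/def2-TZVP//B3LYP-D3(BJ)/def2-SVP in the gas phase, in free energy (low modes after Grimme, 1 M), above the complex of the two partners.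

The path ends in the product. The step has a reaction energy of -62.5 kcal/mol at ωB97M-V/def2-TZVP//B3LYP-D3(BJ)/def2-SVP in the gas phase, in electronic energy, between the minima at the two ends of the path. The geometry level has a reaction energy of -63.5 kcal/mol at B3LYP-D3(BJ)/def2-SVP in the gas phase, in electronic energy, between the minima at the two ends of the path. The two sides have a reaction energy of -65.1 kcal/mol at ωB97M-V/def2-TZVP//B3LYP-D3(BJ)/def2-SVP in the gas phase, in electronic energy, between the separate, relaxed molecules of the two sides. The blind forecast of -52.0 kcal/mol for the reaction energy in electronic energy between the separate, relaxed molecules of the two sides at ωB97M-V/def2-TZVP//B3LYP-D3(BJ)/def2-SVP in the gas phase proved 13.1 kcal/mol too high.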